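How high is the barrier for the step below, and what does its transition state look like?

The step as drawn is `O[C@H]1[C@H]([C@H](n2c3c(c(/[NH+:3]=[C:7](/c4ccc(cc4)F)C)ncn3)cc2)O[C@@H]1CSC)O.C[c:1]1[cH:6]cc[nH:5]1.c1cccc(OP(Oc2ccccc2)(=O)[O-])c1>>n1cnc2c(ccn2[C@H]2[C@H](O)[C@@H]([C@@H](CSC)O2)O)c1[NH:3][C@@:7](c1ccc(F)cc1)(C)[C@H:6]1C=C[NH+:5]=[C:1]1C.c1cc(OP(Oc2ccccc2)([O-])=O)ccc1`.

In kind, the step is an addition of an indole or pyrrole to an iminium ion, with a phosphate beside both.

Which bonds must change? One new bond forms, C7-C6, and no bond breaks as drawn. In the product N3-C7 becomes a single bond, C6-C1 turns into a single bond, and C1-N5 becomes double. The positive charge is drawn on N3 on the left and on N5 on the right. The diphenyl phosphate is drawn the same on both sides.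

Which groups sit on the reacting atoms? C7 bears a methyl group and a fluorinated phenyl ring. N3 bears a hydrogen and the fused ring system. The other partner is a pyrrole ring. Within it, C1 bears the methyl group and is bonded to both N5 and C6, while C6 bears a hydrogen, which it keeps in the product.

How long is the new bond at the transition state? The optimised structure has C7-C6 at 2.15 Å at the saddle, against C7-C6 measuring 1.59 Å at the path's product end.

GFN2-xTB yielded the Wiberg bond orders.

What bond orders do C7-C6, N3-C7, C6-C1 and C1-N5 have at the transition state? The new bond has a bond order of 0.33 for C7-C6 at the transition state, and the substrate's carbon-nitrogen bond has a bond order of 1.32 for N3-C7. Inside the pyrrole ring the structure shows a bond order of 1.26 for C6-C1 and a bond order of 1.40 for C1-N5.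

Now the energies. Energies are gas-phase electronic energy, measured from the path's first minimum, unless noted; at the start of the path the molecules form a single complex.

Both geometries and energies were computed with OrbMol v2, a neural network potential.

How high is the step? The calculation gives a 12.7 kcal/mol barrier. One starting conformer lies behind the barrier.

And where does the step finish? For the product side, the computed value is a reaction energy of 3.7 kcal/mol from one end of the path to the other, the products staying together as an ion pair. The potential aims to copy ωB97M-V in def2-TZVPD. The energy of the saddle point was raised by four tenths of a kcal/mol, to agree with DFT on steps of this kind.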